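A: On seeing `c1c(F)c(N2C[C@H]([N:7](C)C)[C@H]2C)cc2c1c(=O)c(cn2C1CC1)C(O)=O.C[CH2:8][Br:4]>>C1(n2cc(c(=O)c3c2cc(c(F)c3)N2C[C@@H]([C@H]2C)[N+:7](C)(C)[CH2:8]C)C(=O)O)CC1.[Br-:4]`, the forecaster pictured the lone pair of N7 attacking C8 and bromide leaving. The change drawn is a substitution of halide by a tertiary amine.

B: What did it make of the charges on the two sides?

A: The forecaster reasoned that two neutral partners become a cation and an anion. It inferred that the transition state should carry ion-pair character. The forecaster argued that this separation of charge should push the barrier up.

B: Was anything expected to pull the other way?

A: The forecaster judged bromide a good leaving group and the amine a strong nucleophile, and it reasoned that both should lower the barrier.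

B: And the surroundings of the two reacting atoms?

A: The forecaster argued that the two methyl groups on N7 and the neighbouring ring carbon with its methyl group should add to the barrier. It expected the methyl branch on C8 to add a further cost.

B: What shape did it give the transition state?

A: The forecaster concluded that the step should be uphill toward the separating ions. It expected a transition state like the product in the stretch of the leaving group. It reasoned that C8-Br4 should be strongly stretched and that N7-C8 should be substantially formed.

B: Then how large is the barrier?

A: Both energies and geometries stem from the neural network potential OrbMol v2. Gas-phase free energy (1 atm, 298 K, Grimme's treatment of low modes) is meant, counted from the complex of the two partners, save where noted. The calculation shows a barrier of 32.0 kcal/mol. The blind forecast of 24.0 kcal/mol for the barrier turned out 8.0 kcal/mol too low. The barrier rests on a single initial conformer.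

B: How does bromine stand to the attacking nitrogen?

A: The computed structure has N7-C8-Br4 at 153° at the saddle.

B: Now the bond to bromine.

A: Computed, the bromoethane has C8-Br4 of length 1.96 Å at the path's start. Next comes C8-Br4 measuring 2.55 Å at the saddle. The guess of 2.50 Å for C8-Br4 proved 0.05 Å too short.

B: How much bonding is left there?

A: The charges and the Wiberg bond orders are from GFN2-xTB. Beside a C8-Br4 bond order of 0.53 at the saddle stands an N7-C8 bond order of 0.32.

B: And the new bond itself?

A: For comparison, the calculation returns an N7-C8 length of 1.52 Å at the product end. Against that stands N7-C8 measuring 2.03 Å in the transition structure. The forecast of 2.05 Å for N7-C8 ended up 0.02 Å too long. The potential was trained to match ωB97M-V in def2-TZVPD.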